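Exam question: trace this step along its path, from the two reactants to the ring, and give its barrier and its reaction energy.

One reactant is `C/[N+:3]([CH2-:5])=[CH:8]\[C:7](C)=O`. C5 is a methylene end with a formal negative charge, and it is bonded to N3, which carries the formal positive charge and a methyl group. N3 is doubly bonded to C8, and C8 bears a hydrogen and the acetyl group, whose carbonyl carbon is C7. The other reactant is `CCO[C:4]#[CH:1]`. C4 carries the ethoxy group, C1 is the terminal carbon with its hydrogen, and C4-C1 is drawn triple. The product is `CCO[C:4]1=[CH:1][CH2:5][N:3](C)[C@H:8]1[C:7](C)=O`.

As drawn, from left to right, this step is a 1,3-dipolar cycloaddition of an azomethine ylide to an alkyne.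

Two bonds form, C8-C4 and C5-C1, so each end of the ylide is joined to one end of the alkyne. C4-C1 is drawn double in the product, and N3-C8 is drawn single. The product holds a five-membered ring with one nitrogen atom. N3 keeps its methyl group there and carries no formal charge. C8 keeps the acetyl group and C4 keeps the ethoxy group, so these two groups stand on neighbouring ring atoms. C5 is now a ring methylene group bonded to C1, and C1 keeps its hydrogen. The structures leave open how high the path climbs and where on it the transition state lies.

For the energies along the path, the level is B3LYP-D3(BJ)/def2-SVP in the gas phase, the energies are given in electronic energy and a barrier is counted from the complex of the two partners, unless something else is named. In the same way, bond orders are Wiberg bond orders in the IAO basis and charges are IAO charges. Along the path the bonds change in one stage.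

The atoms to look at are the pairs C8 and C4, and C5 and C1. 25% of the way along the stretch of the path in which the bonds change, the electronic energy at B3LYP-D3(BJ)/def2-SVP in the gas phase lies 9.4 kcal/mol above the complex of the two partners; C8-C4 measures 2.52 Å (bond order 0.14), C5-C1 measures 2.53 Å (0.15).

Where does the transition state lie? The transition state comes at 33% of the stretch of the path in which the bonds change.

How high is the barrier? The calculation gives a barrier of 9.9 kcal/mol at B3LYP-D3(BJ)/def2-SVP in the gas phase, in electronic energy, above the complex of the two partners. Beside it stands a barrier of 10.1 kcal/mol at ωB97M-V/def2-TZVP//B3LYP-D3(BJ)/def2-SVP in the gas phase, in electronic energy, above the complex of the two partners.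

Is this transition state early or late? At the transition state the two forming bonds stand, on average, at 22% of their change in bond order; under 40% counts as early and over 60% as late, so it is early; the per cent of the stretch measures something else, the place on the way.

Its shape is s-cis: the oxygen of the carbonyl group on C8 stands on the same side of its bond to C8 as the double bond to N3.

The same two pairs, C8 and C4, and C5 and C1, come up again on the descent. 97% of the way along the stretch of the path in which the bonds change, the electronic energy at B3LYP-D3(BJ)/def2-SVP in the gas phase lies 49.8 kcal/mol below the complex of the two partners; C8-C4 measures 1.65 Å (bond order 0.89), C5-C1 measures 1.58 Å (0.97).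

From the point at 97% of that stretch the energy has 19.2 kcal/mol yet to fall to the minimum at the product end of the path. The step carries a -69.0 kcal/mol reaction energy at B3LYP-D3(BJ)/def2-SVP in the gas phase, in electronic energy, between the minima at the two ends of the path.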